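`O=[CH:1][C:7]1([CH:8]=O)CO1>>O=[CH2:1].O=[C:8]=[C:7]1CO1`

Which carbon of the two aldehyde groups on the epoxide ring turns toward negative charge on the way to the transition state?

The starting material `O=[CH:1][C:7]1([CH:8]=O)CO1` is an epoxide, a ring of three atoms, whose quaternary ring carbon carries two aldehyde groups. One of them becomes formaldehyde, `O=[CH2:1]`, and the other stays on the ring and becomes a ketene, `O=[C:8]=[C:7]1CO1`. The list of bonds is brief: C1-H8 forms, C8-H8 breaks and C7-C1 breaks. The four reacting atoms close a ring of four atoms at the transition state. For the far side of the path, at the product end of the path the product molecules lie side by side in one complex.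

Reactant end of the path, transition state, product end: in that order, the named atoms' IAO charges, at B3LYP-D3(BJ)/def2-SVP, in e: H8 0.09, 0.03, 0.10; C8 0.25, 0.41, 0.37; C7 0.08, 0.12, -0.05; C1 0.25, 0.10, 0.15.

C1 is the carbonyl carbon of the aldehyde group that turns into formaldehyde; it is bonded to its oxygen, to its own hydrogen and to the quaternary ring carbon, and the largest shift toward negative charge among the named atoms on the way to the transition state is C1's: 0.15 e. C8 is the carbonyl carbon of the other aldehyde group, the one that gives up its hydrogen H8 and becomes the central carbon of the ketene, and the largest shift toward positive charge among the named atoms on the way to the transition state is C8's: 0.16 e.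

The Wiberg bond orders (IAO basis, at B3LYP-D3(BJ)/def2-SVP) of the bonds that change, at the same three places in the same order: C1-H8 0.00, 0.69, 0.91; C8-H8 0.90, 0.14, 0.00; C7-C1 0.97, 0.72, 0.00; C8-C7 0.97, 1.10, 1.69.

The aldehyde hydrogen H8 crosses from one carbonyl carbon to the other, and the departing formyl group is tied to the epoxide carbon C7; in the calculation, at the transition state C8-H8, which breaks, has gone through 84% of its change in bond order, the most among the bonds that form or break, and C7-C1, which breaks, through 26%, the least. The synchronicity at the transition state is 0.71: it is counted only over the bonds that form or break (C1-H8, C8-H8 and C7-C1), not over those that only change their order, and 1 would mean that all of them have gone through the same share of their change in bond order. Both carbonyl carbons hang on the same ring carbon in the drawing, and each is an end of one of the breaking bonds: the bond least far along, C7-C1, ends at C1; the bond furthest along, C8-H8, ends at C8.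

For this departure of formaldehyde from the epoxide dialdehyde the calculation gives a barrier of 73.4 kcal/mol in electronic energy above the minimum at the reactant end of the path at ωB97M-V/def2-TZVP//B3LYP-D3(BJ)/def2-SVP in the gas phase.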